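`COC[C:9]#[N+:8][S-:3].FC(F)(F)[C:5]#[CH:7]`

Bonds to make: C9-C7 forms and S3-C5 forms, and those two new bonds close a ring. Nothing breaks outright. C9-N8 and C7-C5 stay joined, and each gives up its triple bond to become a ring bond. The whole change, with labels: `COC[C:9]#[N+:8][S-:3].FC(F)(F)[C:5]#[CH:7]>>COC[c:9]1[n:8][s:3][c:5](C(F)(F)F)[cH:7]1`.

One molecule is `COC[C:9]#[N+:8][S-:3]`. Its reacting part is a chain running from C9 through N8 to S3. S3 is the end atom, bonded to N8 alone, and carries the formal minus charge. N8 sits in the middle and carries the formal plus charge. C9 has one substituent, a methoxymethyl group: its methylene carbon is bonded directly to C9, then comes the ether oxygen, then a methyl group.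

The other molecule is `FC(F)(F)[C:5]#[CH:7]`. C7 is the terminal carbon and bears the one hydrogen. C5 is the substituted carbon and bears a trifluoromethyl group, three fluorines on a single carbon bonded directly to C5.

The product is an isothiazole, a five-membered ring of one sulfur, one nitrogen and three carbons: `COC[c:9]1[cH:7][c:5](C(F)(F)F)[s:3][n:8]1`. Walking round the ring from sulfur gives S3, N8, C9, C7, C5, and back to S3. The methoxymethyl group stays on C9, the ring carbon next to N8. The trifluoromethyl group stays on C5, the ring carbon next to S3. C7 keeps its hydrogen and stands between the two substituted ring carbons. The formal charges on N8 and S3 are gone in the drawn product.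

41 reactions that we have computed ourselves make up a card of this reaction's class: each, as drawn, a 1,3-dipolar cycloaddition of a nitrile sulfide to an alkyne, each with a path that joins its two ends; all of them are computed here along the path that bonds the substituted carbon of the alkyne to the sulfur end of the dipole, and pair a nitrile sulfide with a terminal alkyne. The level is ωB97M-V/def2-TZVP//B3LYP-D3(BJ)/def2-SVP in the gas phase, the energies are electronic, and a barrier counts from the separated molecules. From 5.6 kcal/mol to 11.5 kcal/mol run the middle eight tenths of the card's barriers; the median of all is 8.4 kcal/mol. As an estimate for a member left out, the median of the others has a mean absolute error of 1.9 kcal/mol; for 44% of the members it lies within two kcal/mol. The card's estimate for this reaction, made without it, comes to 8.5 kcal/mol. Its calculated barrier is 5.4 kcal/mol. This barrier lies under the lower end of the span in which eight of ten of the card's barriers lie. The estimate is 3.1 kcal/mol too high; this miss is larger than the card's mean error, 1.9 kcal/mol. At the saddle point, for C9-C7 the card's middle eight tenths run from 2.16 Å to 2.36 Å, the card's estimate is 2.24 Å, the calculated length 2.30 Å; for S3-C5 the card's middle eight tenths run from 2.71 Å to 3.32 Å, the card's estimate is 2.85 Å, the calculated length 2.79 Å. As judged by how far its bonds have changed, the saddle point is early.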